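Question: for the step `CO[c:3]1c(=O)o[cH:5][cH:9][cH:8]1.CO[C:4]#[C:1]C>>CO[C@@:3]12C(=O)O[C@@H:5]([CH:9]=[CH:8]1)[C:1](C)=[C:4]2OC`, how high is the barrier, how long are the two forming bonds at the transition state, and how far along the path does that transition state stand?

A forecaster working blind could see the structures, the bonds that change, the level and the medium; it could see no number of the calculation.

The step drawn here, read from left to right, is a Diels-Alder reaction of a 2-pyrone with an alkyne.

Partner A is `CO[c:3]1[cH:8][cH:9][cH:5]oc1=O`, which bears C3, C5, C8 and C9, and partner B is `C[C:1]#[C:4]OC`, which bears C1 and C4.

Partner A is a ring of six atoms that holds one ring oxygen with a carbonyl group beside it. C3 carries a methoxy group and is joined to the carbonyl carbon, while C5 is joined to the ring oxygen. In partner B, C4 carries a methoxy group and C1 carries a methyl group. Two bonds form, C3-C4 and C5-C1. In the drawn product, C8 and C9 are joined by a double bond, C1 and C4 are joined by another, and the carbonyl carbon and the ring oxygen form a bridge between C3 and C5.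

The forecaster reasoned that the methoxy group on C4 would make C1 the nucleophilic end of the alkyne. It thought the natural pairing would be C1 with C5, taken as the more electrophilic ring terminus. It expected C5-C1 to be well advanced at the transition state. C3-C4 would join two carbons that each bear a methoxy group, and the forecaster judged that donor on donor would be a mismatch. The forecaster concluded that C3-C4 should stay clearly behind, and that its length should stand well above that of C5-C1. For the barrier, the forecaster reasoned that the triple bond would be stiff and would have to bend. It expected the pyrone to sacrifice its delocalization, and it expected a further penalty for organizing the two partners. Because one bond would be advanced and the other far from formed, with the ring only partly deformed, the forecaster judged that the transition state would be central.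

In the calculation, the path runs in one stage, and the saddle point has a single imaginary frequency of 452i cm-1.

Now the two forming bonds. The optimised structure has C3-C4 measuring 2.37 Å at the transition state. The forecast of 2.55 Å for C3-C4 was 0.18 Å too long.

At the other new bond, the structure shows C5-C1 measuring 2.17 Å; the forecast of 2.15 Å for C5-C1 was 0.02 Å too short, which counts as a hit.

The energy of the step comes next. The level is ωB97M-V/def2-TZVP//B3LYP-D3(BJ)/def2-SVP in the gas phase and the energies are given in free energy (harmonic, 1 atm), unless something else is named; a barrier is counted from the complex of the two partners.

What does the climb cost? Across the methods used, the barrier in free energy (harmonic, 1 atm) above the complex of the two partners in the gas phase, always with the saddle point and the minima on both sides as optimised at B3LYP-D3(BJ)/def2-SVP, comes to 29.3 kcal/mol at B3LYP-D3(BJ)/def2-SVP, 30.8 kcal/mol at M06-2X/6-31G(d), 28.5 kcal/mol at PBE0-D3(BJ)/def2-TZVP, 32.8 kcal/mol at ωB97X-D/def2-SVP and 32.7 kcal/mol at ωB97M-V/def2-TZVP. The blind forecast of 26.0 kcal/mol for the barrier in free energy (harmonic, 1 atm) above the complex of the two partners at ωB97M-V/def2-TZVP//B3LYP-D3(BJ)/def2-SVP in the gas phase was 6.7 kcal/mol too low.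

The price of bending each partner into its shape at the saddle point is the next matter. The electronic distortion energy of partner A at B3LYP-D3(BJ)/def2-SVP in the gas phase, 17.1 kcal/mol, and that of partner B, 16.9 kcal/mol, are about the same. Set against that stands an electronic interaction energy of -16.3 kcal/mol between the two distorted partners at the transition state at B3LYP-D3(BJ)/def2-SVP in the gas phase. For the frontier orbitals of the separate partners, the gap from the HOMO of partner A to the LUMO of partner B at B3LYP-D3(BJ)/def2-SVP, 7.7 eV, is larger than the gap from the HOMO of partner B to the LUMO of partner A at B3LYP-D3(BJ)/def2-SVP, 4.5 eV. The whole path comes with a -27.3 kcal/mol reaction energy in free energy (harmonic, 1 atm) between the minima at the two ends of the path at ωB97M-V/def2-TZVP//B3LYP-D3(BJ)/def2-SVP in the gas phase.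

There remains the position of the saddle point on the path. By bond order is meant the Wiberg bond order in the IAO basis, by charge the IAO charge, at B3LYP-D3(BJ)/def2-SVP.

The bond order of C5-C1 at the transition state, 0.34, is larger than that of C3-C4, 0.23. Around the ring, the structure has a C8-C9 bond order of 1.46 at the transition state, a C3-C8 bond order of 1.33 and a C9-C5 bond order of 1.37. The link between the alkyne carbons stands at a C4-C1 bond order of 2.31. In terms of progress, C3-C4 has made 25% of its change in bond order, and C5-C1 has made 35% of its change in bond order. On average the two forming bonds stand at 30% of their change in bond order. The blind forecast that the transition state would be central does not hold: the transition state is early.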